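A: How high is the barrier of this step, and how far does the number differ from one level of theory to another?

B: Start with the drawing: `CC(=O)/[CH:8]=[N+:2](/C)[O-:9].CC(C)[C:7]#[C:1]C>>CC(=O)[C@H:8]1[N:2](C)[O:9][C:7](C(C)C)=[C:1]1C`. On the left, C8 carries a hydrogen and an acetyl group, and its double bond runs to N2, which bears a methyl group and O9. N2 has a formal positive charge and O9 a formal negative one. In the other molecule, C1 and C7 are the two ends of a triple bond: C1 carries a methyl group and C7 an isopropyl group.

As drawn, from left to right, this step is a 1,3-dipolar cycloaddition of a nitrone to an alkyne.

On the right, C8-C1 and O9-C7 are new bonds, so two bonds form, and C8, N2, O9, C7 and C1 stand in a ring of five atoms in the drawn product. C8-N2 drops to a single bond, and C1-C7 is drawn double there. The acetyl group stays on C8, the isopropyl group on C7 and the methyl group on C1.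

At the saddle point the reacting atoms form a ring of five atoms. That saddle point and the minima on both sides were optimised at B3LYP-D3(BJ)/def2-SVP, and every other level here is a single point on those geometries. Unless something else is named, an energy here is an electronic energy at B3LYP-D3(BJ)/def2-SVP in the gas phase and a barrier is counted from the separated molecules. What does each other level do to the barrier? How high is the barrier at each of them?

Take the shifts one at a time. Begin inside the geometry's own level: at B3LYP-D3(BJ)/def2-SVP, in electronic energy, the D3(BJ) dispersion term lowers the barrier, counted from the separated molecules, by 10.4 kcal/mol. Now keep the basis set and change the functional: in electronic energy in the gas phase, the change from B3LYP-D3(BJ)/def2-SVP to PBE0-D3(BJ)/def2-SVP//B3LYP-D3(BJ)/def2-SVP moves the barrier, counted from the separated molecules, by 0.9 kcal/mol: the two values count as about the same. Two levels remain, each with a basis set of its own. With the first of them, in electronic energy in the gas phase, the change from B3LYP-D3(BJ)/def2-SVP to ωB97M-V/def2-TZVP//B3LYP-D3(BJ)/def2-SVP raises the barrier, counted from the separated molecules, by 4.5 kcal/mol. With the second, in electronic energy in the gas phase, the change from B3LYP-D3(BJ)/def2-SVP to ωB97X-D/6-311+G(d,p)//B3LYP-D3(BJ)/def2-SVP raises the barrier, counted from the separated molecules, by 5.7 kcal/mol.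

The barriers themselves come in the same order. For the saddle point as optimised, the calculation gives a barrier of 7.3 kcal/mol above the separated molecules, in electronic energy at B3LYP-D3(BJ)/def2-SVP in the gas phase. Then stands a barrier of 17.7 kcal/mol above the separated molecules, in electronic energy at B3LYP/def2-SVP//B3LYP-D3(BJ)/def2-SVP in the gas phase. Next comes a barrier of 6.4 kcal/mol above the separated molecules, in electronic energy at PBE0-D3(BJ)/def2-SVP//B3LYP-D3(BJ)/def2-SVP in the gas phase. The fourth entry is a barrier of 11.8 kcal/mol above the separated molecules, in electronic energy at ωB97M-V/def2-TZVP//B3LYP-D3(BJ)/def2-SVP in the gas phase. The last entry is a barrier of 13.0 kcal/mol above the separated molecules, in electronic energy at ωB97X-D/6-311+G(d,p)//B3LYP-D3(BJ)/def2-SVP in the gas phase.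

And what separates the two sides of the drawing, the two molecules on the left and the product on the right? Again in the same order, the step starts from a -47.6 kcal/mol reaction energy between the separate, relaxed molecules of the two sides, in electronic energy at B3LYP-D3(BJ)/def2-SVP in the gas phase. Then stands a -38.1 kcal/mol reaction energy between the separate, relaxed molecules of the two sides, in electronic energy at B3LYP/def2-SVP//B3LYP-D3(BJ)/def2-SVP in the gas phase. Next comes a -54.9 kcal/mol reaction energy between the separate, relaxed molecules of the two sides, in electronic energy at PBE0-D3(BJ)/def2-SVP//B3LYP-D3(BJ)/def2-SVP in the gas phase. The fourth entry is a -50.6 kcal/mol reaction energy between the separate, relaxed molecules of the two sides, in electronic energy at ωB97M-V/def2-TZVP//B3LYP-D3(BJ)/def2-SVP in the gas phase. The last entry is a -48.5 kcal/mol reaction energy between the separate, relaxed molecules of the two sides, in electronic energy at ωB97X-D/6-311+G(d,p)//B3LYP-D3(BJ)/def2-SVP in the gas phase.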